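The alkene `CC(C)=Cc1ccccc1` carries two methyl groups on one end of its double bond and a phenyl group and a hydrogen on the other end. The other reactant, `C#[N+][O-]`, is the parent nitrile oxide: a carbon with one hydrogen, triply bonded to a nitrogen with a formal positive charge, and that nitrogen singly bonded to an oxygen with a formal negative charge. Nothing but that hydrogen stands on its three-atom chain. The step, with labels on the reacting atoms, is `[CH:7]#[N+:5][O-:3].C[C:6](C)=[CH:1]c1ccccc1>>C[C:6]1(C)[O:3][N:5]=[CH:7][C@@H:1]1c1ccccc1`. In this drawing C7 is the carbon of the nitrile oxide, N5 its nitrogen and O3 its oxygen; C1 is the alkene carbon with the phenyl group, and C6 the alkene carbon with the two methyl groups. The chain has two ends, C7 and O3, and the alkene has two ends, C1 and C6, which allows two pairings in principle. The pairing drawn here joins C7 to C1 and O3 to C6. The oxygen therefore ends up on the carbon with the two methyl groups, and C6 in the product has four neighbours, none of them hydrogen: two methyl carbons, O3 and C1. The phenyl group stays on C1, which keeps its hydrogen and now has four different neighbours, and the product is drawn with one configuration at that centre. The product `C[C:6]1(C)[O:3][N:5]=[CH:7][C@@H:1]1c1ccccc1` is a five-membered ring of C6, O3, N5, C7 and C1, with no formal charges left. Both new bonds belong to this one step, and its saddle point holds the five reacting atoms in a ring. Energies are electronic, at B3LYP-D3(BJ)/def2-SVP; the barrier is counted from the complex of the two partners; each number in a solvent rests on single points at the gas-phase geometries and is set against the gas phase; 0.5 kcal/mol or less counts as about the same. The calculation gives the addition a barrier of 16.8 kcal/mol in the gas phase. Acetonitrile raises the barrier by 0.2 kcal/mol in the conductor-like model and raises it by 0.2 kcal/mol in SMD: both count as about the same as in the gas phase. Toluene raises the barrier by 0.1 kcal/mol in the conductor-like model and raises it by 0.3 kcal/mol in SMD: both count as about the same as in the gas phase. In the conductor-like model the barrier comes out about the same in acetonitrile and in toluene: 0.1 kcal/mol apart. By charge is meant the IAO charge. The labelled atoms are the carbon, nitrogen and oxygen of the nitrile oxide and the two carbons of the alkene double bond: C7-C1 forms, O3-C6 forms, C7-N5 drops to a double bond and C1-C6 drops to a single bond. At the transition state the labelled atoms bear 0.16 e less charge, signs aside, than at the reactant end of the path. In every 100 steps computed alike whose labelled atoms bear over 0.10 e less charge, signs aside, at the transition state, acetonitrile in the conductor-like model lowers the barrier in 31, raises it in 33 and leaves it about the same in 36: this step belongs to the 36 with about the same barrier; in SMD acetonitrile leaves this step's barrier about the same.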